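I start with what is drawn. `[H]/[N:9]=[O+:5]/[CH2-:2]` is a chain of three heavy atoms. C2 is a methylene end with a formal negative charge. O5 sits in the middle with a formal positive charge. N9 is at the other end, double-bonded to O5, and carries one hydrogen. The partner is `O[CH:7](O)O`. Its C7 bears three hydroxyl groups and a single hydrogen, H7.

Now the product, `O[C:7](O)(O)[CH2:2][O:5][NH2:9]`. C7 keeps its three hydroxyl groups. It is now joined to C2. H7 has left C7 and sits on N9. I write that down bond by bond. C7-C2 forms. N9-H7 forms. C7-H7 breaks. Two bonds form and one breaks, all in the same step. The two ends of the three-atom chain each take one piece of the carbon-hydrogen bond of the partner. No formal charge is left in the product.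

I need a convention before any energy. Here it is: unless something else is named, an energy here is an electronic energy at B3LYP-D3(BJ)/def2-SVP in the gas phase, and a barrier is counted from the separated molecules. The saddle point and the minima on both sides were optimised at B3LYP-D3(BJ)/def2-SVP. Every other level is a single point on those geometries.

What is open? How high is the barrier of this step? By how much does the number differ when I go from the geometry's own level to each of the other three?

I take the shifts in order of the names. I begin with the same name minus its added term: set against B3LYP-D3(BJ)/def2-SVP, B3LYP/def2-SVP//B3LYP-D3(BJ)/def2-SVP raises the barrier, counted from the separated molecules, by 4.2 kcal/mol, both in electronic energy in the gas phase. Next level: set against B3LYP-D3(BJ)/def2-SVP, M06-2X/def2-TZVP//B3LYP-D3(BJ)/def2-SVP raises the barrier, counted from the separated molecules, by 4.4 kcal/mol, both in electronic energy in the gas phase. Third one: set against B3LYP-D3(BJ)/def2-SVP, ωB97M-V/def2-TZVP//B3LYP-D3(BJ)/def2-SVP raises the barrier, counted from the separated molecules, by 3.5 kcal/mol, both in electronic energy in the gas phase.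

Now the barriers themselves, in the same order. In the calculation, the barrier in electronic energy above the separated molecules in the gas phase, always with the saddle point and the minima on both sides as optimised at B3LYP-D3(BJ)/def2-SVP, comes to 18.7 kcal/mol at B3LYP-D3(BJ)/def2-SVP, 22.9 kcal/mol at B3LYP/def2-SVP, 23.1 kcal/mol at M06-2X/def2-TZVP and 22.2 kcal/mol at ωB97M-V/def2-TZVP.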